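The question: for the step `C/[N:5]=[CH:2]/[CH-:7][N+:1]#[C:3]C#N>>C[n:5]1[cH:2][cH:7][n:1][c:3]1C#N`, how far does the computed barrier differ from one level of theory to the next?

A methyl group sits on N5, and N5 is double-bonded to C2, which carries one hydrogen. C2 is joined to C7, the carbon with the formal negative charge, and C7 is joined to N1, which has the formal positive charge. N1 is triple-bonded to C3, and C3 bears the cyano group. So the nitrogen with the methyl group and the carbon with the cyano group are the two ends of an open chain of five atoms. C3-N5 is the one bond drawn as new, and it closes a five-membered ring of N5, C2, C7, N1 and C3. The step drawn here, read from left to right, is a ring closure of a C-imidoyl nitrile ylide to an imidazole.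

The saddle point and the minima on both sides were optimised at B3LYP-D3(BJ)/def2-SVP in gas phase, and every other level is a single point on those structures. What does each other level do to the barrier, set against the level of the geometry? How high is the barrier at each level? And what reaction energy does each level give? Unless something else is named, barriers are counted from the reactant at its lowest located minimum and given in electronic energy, in the gas phase, at B3LYP-D3(BJ)/def2-SVP.

The shifts come first, one functional name at a time. With the dispersion term left out and the basis set changed, set against B3LYP-D3(BJ)/def2-SVP, B3LYP/6-31G(d)//B3LYP-D3(BJ)/def2-SVP raises the barrier, counted from the reactant at its lowest located minimum, by 2.5 kcal/mol; both barriers are in electronic energy in the gas phase. The dispersion term is the next question, with the basis set kept: at B3LYP-D3(BJ)/def2-SVP, in electronic energy, the D3(BJ) dispersion term moves the barrier, counted from the reactant at its lowest located minimum, by 0.9 kcal/mol: the two values count as about the same. Another functional name enters next: set against B3LYP-D3(BJ)/def2-SVP, PBE0-D3(BJ)/def2-TZVP//B3LYP-D3(BJ)/def2-SVP raises the barrier, counted from the reactant at its lowest located minimum, by 1.3 kcal/mol; both barriers are in electronic energy in the gas phase. The last two levels share one functional name and differ in basis set. For the first of these, set against B3LYP-D3(BJ)/def2-SVP, ωB97X-D/6-311+G(d,p)//B3LYP-D3(BJ)/def2-SVP raises the barrier, counted from the reactant at its lowest located minimum, by 2.4 kcal/mol; both barriers are in electronic energy in the gas phase. For the second, set against B3LYP-D3(BJ)/def2-SVP, ωB97X-D/def2-TZVP//B3LYP-D3(BJ)/def2-SVP raises the barrier, counted from the reactant at its lowest located minimum, by 2.8 kcal/mol; both barriers are in electronic energy in the gas phase.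

Now the barriers themselves, in the same order of levels. For the closure through C3-N5, keeping the structures of the saddle point and of the minima on both sides as B3LYP-D3(BJ)/def2-SVP gave them, the barrier in electronic energy above the reactant at its lowest located minimum in the gas phase is 4.3 kcal/mol at B3LYP-D3(BJ)/def2-SVP, 6.8 kcal/mol at B3LYP/6-31G(d), 5.2 kcal/mol at B3LYP/def2-SVP, 5.6 kcal/mol at PBE0-D3(BJ)/def2-TZVP, 6.7 kcal/mol at ωB97X-D/6-311+G(d,p) and 7.1 kcal/mol at ωB97X-D/def2-TZVP.

Now the reaction energies, in the same order of levels. The closure of the ring comes with a -61.0 kcal/mol reaction energy in electronic energy between the reactant and the product, each at its lowest located minimum at B3LYP-D3(BJ)/def2-SVP in the gas phase, and next in line stands a -57.6 kcal/mol reaction energy in electronic energy between the reactant and the product, each at its lowest located minimum at B3LYP/6-31G(d)//B3LYP-D3(BJ)/def2-SVP in the gas phase. The calculation then has a -58.8 kcal/mol reaction energy in electronic energy between the reactant and the product, each at its lowest located minimum at B3LYP/def2-SVP//B3LYP-D3(BJ)/def2-SVP in the gas phase and a -66.1 kcal/mol reaction energy in electronic energy between the reactant and the product, each at its lowest located minimum at PBE0-D3(BJ)/def2-TZVP//B3LYP-D3(BJ)/def2-SVP in the gas phase. The closing pair of levels shows a -67.1 kcal/mol reaction energy in electronic energy between the reactant and the product, each at its lowest located minimum at ωB97X-D/6-311+G(d,p)//B3LYP-D3(BJ)/def2-SVP in the gas phase and a -66.7 kcal/mol reaction energy in electronic energy between the reactant and the product, each at its lowest located minimum at ωB97X-D/def2-TZVP//B3LYP-D3(BJ)/def2-SVP in the gas phase.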